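Start from the drawings. The enone partner `O=C1CC[CH:9]=[C:7]1Br` is a five-membered ring ketone. C7 carries the bromine and is bonded to the carbonyl carbon, and C9 carries a hydrogen. The two dienes, `[CH2:5]=[CH:1][C:2](=[CH2:3])F` and `[CH2:5]=[CH:1][C:2](=[CH2:3])C`, differ in one group on C2: fluoro or methyl. C2 is bonded to C1 and C3 and forms no new bond to the partner, so the group stands next to the reacting terminus C3. Two bonds form, C5-C9 and C3-C7. C1-C2 rises to a double bond, while C5-C1, C2-C3 and C9-C7 each drop to a single bond. A new six-membered ring closes onto the five-membered one.

The forecaster reasoned that the ketone would make the enone electron-poor. It reasoned that the barrier would then depend mainly on how nucleophilic the diene is. The forecaster expected methyl to act as a mild donor that would raise the occupied frontier level and make both termini more nucleophilic. To the forecaster, fluorine was a mixed case: its lone pairs would push density into the pi system, but its inductive pull would drain the termini. The forecaster judged that fluorine would leave the diene less willing to give up electrons than methyl would. The forecaster also reasoned that C3 bonding to C7, the less electrophilic end of the enone, would be a mismatch that should cost the more sharply polarized fluoro diene more. The forecaster expected the methyl member to have the lower barrier, and it also guessed the size of the gap.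

Barriers are counted from the separated molecules; unless something else is named they are given in electronic energy, in the gas phase, at ωB97M-V/def2-TZVP//B3LYP-D3(BJ)/def2-SVP. On the direction, the blind forecast that the methyl member would have the lower barrier holds: the barrier in electronic energy above the separated molecules at ωB97M-V/def2-TZVP//B3LYP-D3(BJ)/def2-SVP in the gas phase for the methyl member, 21.9 kcal/mol, is lower than that for the fluoro member, 23.4 kcal/mol. The blind forecast of 1.5 kcal/mol for the gap by which the methyl member would lie below the other, both barriers taken in electronic energy above the separated molecules at ωB97M-V/def2-TZVP//B3LYP-D3(BJ)/def2-SVP in the gas phase, came out exactly right, which counts as a hit. For this one change on C2, the barrier in electronic energy above the separated molecules at ωB97M-V/def2-TZVP//B3LYP-D3(BJ)/def2-SVP in the gas phase of the methyl member lies 1.5 kcal/mol below that of the fluoro member.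

Now the saddle points. Both members pass through an exo transition state in which the reacting atoms form a ring of six atoms. C2 is bonded to C3, and the forming bond at that terminus is C3-C7. The other forming bond is C5-C9. C3-C7 at the transition state of the fluoro member, 2.43 Å, is longer than C5-C9, 2.08 Å, and C3-C7 at the transition state of the methyl member, 2.42 Å, is longer than C5-C9, 2.10 Å. For how far each bond has come, the bond orders are of Wiberg's kind, in the IAO basis, at B3LYP-D3(BJ)/def2-SVP. At the transition state of the fluoro member, C5-C9 is further along than C3-C7, and at the transition state of the methyl member, C5-C9 is further along than C3-C7. Setting the pair side by side, the two members are about the same in the C5-C9 distance, the C3-C7 distance, the mean share of their change in bond order that the two forming bonds have made and the synchronicity, all at the transition state. As for position along the path, the transition state is early in both members.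

At the end of the step, with the new ring closed, the reaction energy in electronic energy between the separate, relaxed molecules of the two sides at ωB97M-V/def2-TZVP//B3LYP-D3(BJ)/def2-SVP in the gas phase for the fluoro member, -44.0 kcal/mol, is higher than that for the methyl member, -45.2 kcal/mol. Back at the barriers, the barrier in electronic energy above the separated molecules at B3LYP-D3(BJ)/def2-SVP in the gas phase for the fluoro member, 16.8 kcal/mol, is higher than that for the methyl member, 15.1 kcal/mol.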